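This step joins two small open-chain molecules, `C/[N:1]=[CH:4]/C.[H]/N=[CH:7]\[NH:6]O>>[H]/N=[CH:7]\[N:1](C)[CH:4](C)[NH:6]O`. On the left, N1 carries a methyl group and is double-bonded to C4, which bears a second methyl group and a hydrogen. In the other partner, N6 carries a hydroxy group and a hydrogen and is joined to C7; C7 bears a hydrogen and is double-bonded to an imino nitrogen with a hydrogen of its own. Neither partner carries a formal charge. In the drawn product, C4 holds the nitrogen N6 with its hydroxy group, and N1 holds C7 with its imino group. Reading the two sides against each other, C4-N6 and N1-C7 are new bonds and N6-C7 breaks. C4-N1 drops to a single bond.

The saddle point and the minima on both sides were optimised at B3LYP-D3(BJ)/def2-SVP, and every other level discussed here is a single point on those structures. At the saddle point, C4, N6, C7 and N1 form a ring of four atoms. How high does this saddle point stand, and how far does the number differ from level to level? For the energies, what follows is electronic energy at B3LYP-D3(BJ)/def2-SVP in the gas phase wherever nothing else is named, with each barrier counted from the separated molecules.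

The step has a 45.4 kcal/mol barrier in electronic energy above the separated molecules at B3LYP-D3(BJ)/def2-SVP in the gas phase. A single point on the same structures yields a 48.2 kcal/mol barrier in electronic energy above the separated molecules at M06-2X/def2-TZVP//B3LYP-D3(BJ)/def2-SVP in the gas phase. The remaining single point yields a 48.4 kcal/mol barrier in electronic energy above the separated molecules at ωB97M-V/def2-TZVP//B3LYP-D3(BJ)/def2-SVP in the gas phase.

What separates each of these two numbers from the one at the geometry's own level? For the first single point, going from B3LYP-D3(BJ)/def2-SVP to M06-2X/def2-TZVP//B3LYP-D3(BJ)/def2-SVP, in electronic energy in the gas phase, raises the barrier, counted from the separated molecules, by 2.8 kcal/mol. For the second, going from B3LYP-D3(BJ)/def2-SVP to ωB97M-V/def2-TZVP//B3LYP-D3(BJ)/def2-SVP, in electronic energy in the gas phase, raises the barrier, counted from the separated molecules, by 3.0 kcal/mol.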